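The forecaster thought first of a ring of six atoms over which a group is handed from one molecule to the other. What can be read off the drawn structures before any number is asked for? The reactants are `CC1(C)[NH:2][CH:5]1[OH:1]` and `C[CH:9]=[CH2:8]`, and the product is the single molecule `CC(C)([NH:2][CH:9](C)[CH3:8])[CH:5]=[O:1]`. In the first reactant O1 carries H1 and sits on C5, and C5 is bonded to N2 within a ring. In the product the former H1 stands on C8 and N2 is bonded to C9. So C8-H1 forms, C9-N2 forms, O1-H1 breaks and N2-C5 breaks. C5-O1 rises to a double bond, and C9-C8 drops to a single bond. The reacting atoms O1, C5, N2, C9, C8 and H1 make up the ring of six at the saddle point.

What would have to be known to name a barrier from this alone? The forecaster reasoned that the opening of the nitrogen ring and the making of a carbonyl group should pull strongly toward the product. The forecaster argued that against this stood a plain alkene, a neutral nitrogen and a hydrogen that would have to go from oxygen to carbon. The forecaster judged that additions of this kind to a simple alkene should demand considerable activation, and it reasoned that the two influences had to be weighed against each other. The forecaster expected the new bonds to be weak at the saddle point, so it thought that the transition state would be central. It expected the new bond from carbon to nitrogen to be long there, and the bond from oxygen to hydrogen to be stretched.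

Which distances does the saddle point have? The calculation gives C8-H1 at 1.39 Å and C9-N2 at 1.93 Å and O1-H1 at 1.22 Å and N2-C5 at 1.55 Å at the transition state. Distances alone do not tell how much of a bond is there, and a scale is needed for that: charges are IAO charges and bond orders are Wiberg bond orders in the IAO basis, at B3LYP-D3(BJ)/def2-SVP on the data set's geometries. On that scale the calculation gives a bond order of 0.49 for C9-N2 at the transition state and a bond order of 0.44 for O1-H1. How far has each of these two come? C9-N2 has made 49% of its change in bond order, and O1-H1 has made 48% of its change in bond order. The hydrogen has a second bond to ask about: C8-H1 has made 44% of its change in bond order. What of the ring bond? N2-C5 has made 20% of its change in bond order, and C9-N2 is further along than N2-C5 at the transition state. Over all four, the four forming and breaking bonds have made 40% of their change in bond order on average at the transition state.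

Now the energies, and with them the question of what they mean: the level is B3LYP-D3/TZVP in the gas phase and the energies are given in electronic energy, unless something else is named; a barrier is counted from the separate reactants, each as the data set optimised it on its own. The RGD1 data set reports no path followed from this saddle point at a DFT level; it assigned the saddle point to this reaction with a trained classifier; the energies, at B3LYP-D3/TZVP, are the set's own, and the bond orders and charges are ours, at B3LYP-D3(BJ)/def2-SVP on the set's geometries. How high is the climb? The calculation gives a barrier of 35.0 kcal/mol in electronic energy at B3LYP-D3/TZVP in the gas phase (above the separate reactants, each as the data set optimised it on its own). What lies on the product side? The calculation gives a -34.3 kcal/mol reaction energy in electronic energy at B3LYP-D3/TZVP in the gas phase (between the molecules of the two sides, each as the data set optimised it on its own). For the way back it gives a reverse barrier in electronic energy at B3LYP-D3/TZVP in the gas phase (above the product as the data set optimised it on its own) that comes to 69.3 kcal/mol.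

That leaves the forecast to be held against these numbers, item by item. On the barrier: the blind forecast of 36.0 kcal/mol for the barrier in electronic energy at B3LYP-D3/TZVP in the gas phase (above the separate reactants, each as the data set optimised it on its own) lies 1.0 kcal/mol over the calculated value and counts as a hit. On the look of the transition state: the blind forecast that the transition state would be central holds: the transition state is central. On the bond from carbon to nitrogen: the blind forecast of 2.05 Å for C9-N2 at the transition state is 0.12 Å longer than the calculated value and counts as a hit. On the bond from oxygen to hydrogen: the forecast of 1.25 Å for O1-H1 is 0.03 Å longer than the calculated value and counts as a hit.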